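`N#Cc1cccc(/[CH:9]=[CH:3]/[O:7][CH2:2][C:5]#[CH:1])c1>>N#Cc1cccc([C@@H:9]([CH:1]=[C:5]=[CH2:2])[CH:3]=[O:7])c1`

`CCOC(=O)/[CH:9]=[CH:3]/[O:7][CH2:2][C:5]#[CH:1]>>CCOC(=O)[C@H:9]([CH:1]=[C:5]=[CH2:2])[CH:3]=[O:7]`

Each of the two reactions drawn here, read from left to right, is a propargyl Claisen-type [3,3]-sigmatropic rearrangement to an allene.

Same in both: the reacting chain of six atoms, C9, C3, O7, C2, C5, C1. Each reactant is a propargyl vinyl ether. O7 links the vinyl unit, with its double bond C9-C3, to the methylene carbon C2, and C2 carries the alkyne C5-C1, whose end C1 holds a hydrogen. Bond changes, identical for both members: C9-C1 forms and O7-C2 breaks. At the transition state the reacting atoms form a ring of six atoms. Along the chain, C3-O7 rises to a double bond, C9-C3 drops to a single bond, C2-C5 rises to a double bond, and C5-C1 goes from triple to double.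

The one group that is changed sits directly on C9, an atom that gains a bond. In the 3-cyanophenyl member, C9 carries a benzene ring with the cyano group meta to the C9 attachment. In the ethoxycarbonyl member, C9 carries the carbonyl carbon of an ethyl ester. Products: C3 and O7 now form an aldehyde, and C1, C5 and C2 form an allene with a methylene end at C2. C9 holds one hydrogen, the aldehyde carbon C3, the allene carbon C1 and the group.

At 1.0 kcal/mol or less a gap counts as too close to call; one set of geometries, from B3LYP-D3(BJ)/def2-SVP, serves both levels; the numbers compared are electronic energies in the gas phase; a barrier means, for both members, the height above the reactant at its lowest located minimum.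

For the 3-cyanophenyl member the barrier at B3LYP/def2-SVP is 30.5 kcal/mol, for the ethoxycarbonyl member it is 32.6 kcal/mol: the two lie 2.1 kcal/mol apart, and the 3-cyanophenyl member has the lower barrier.

The 3-cyanophenyl member's barrier stands at 27.1 kcal/mol and the ethoxycarbonyl member's at 30.2 kcal/mol at B3LYP-D3(BJ)/def2-SVP; between the two lies a gap of 3.1 kcal/mol, the 3-cyanophenyl member being the lower.

Set against B3LYP/def2-SVP, B3LYP-D3(BJ)/def2-SVP moves the 3-cyanophenyl member's barrier by -3.4 kcal/mol and the ethoxycarbonyl member's by -2.4 kcal/mol; the ethoxycarbonyl member's barrier less the 3-cyanophenyl member's makes a gap of +2.1 kcal/mol before the change and of +3.1 kcal/mol after, a move of 1.0 kcal/mol.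

Among 79 counted pairs that 54 reactions of the class form, the median size of a barrier's move is 2.8 kcal/mol, that of a gap's move 0.6 kcal/mol; 0.9 kcal/mol or less holds for eight of ten gaps; the order that is called at B3LYP/def2-SVP, in 65 pairs, stands at B3LYP-D3(BJ)/def2-SVP in 59, is turned round in none and is too close to call in 6; this pair is among those counted.

Turning to a further pair of the class, the gap at B3LYP-D3(BJ)/def2-SVP is estimated as the gap at B3LYP/def2-SVP, plus or minus 0.9 kcal/mol in eight cases of ten; a barrier by itself moves by 2.8 kcal/mol in the median, at least twice as far as a gap (0.6 kcal/mol); these numbers are on the change of level alone, not on how true either level is.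

For this pair the gap's move is 1.0 kcal/mol: beyond the 0.9 kcal/mol of eight in ten; and the order stands: the lower barrier is the 3-cyanophenyl member's at B3LYP/def2-SVP and at B3LYP-D3(BJ)/def2-SVP.

How often such an estimate holds was counted on some computed cases of the class; for further cases it may hold less often.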